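`CC[CH2:3][C@@H:2](C=O)[O:9][C:8](SC)=[S:5]>>CC/[CH:3]=[CH:2]\C=O.CS[C:8](=[O:9])[SH:5]`

`CS[C:8](=[S:5])[O:9][C@H:2](C=O)[CH2:3]C(F)(F)F>>CS[C:8]([SH:5])=[O:9].O=C/[CH:2]=[CH:3]\C(F)(F)F`

As drawn, from left to right, either reaction is a Chugaev elimination.

Same in both: the core. C2 carries a formyl group, one hydrogen and O9, and O9 links C2 to the thiocarbonyl carbon C8. C8 holds S5 as its double-bonded sulfur and also a methylthio group. Next door to C2 sits C3, a carbon with two hydrogens, one of them named H3. The bond changes are the same for both reactions. H3-S5 forms, H3-C3 breaks and C2-O9 breaks. C3-C2 rises to a double bond, O9-C8 rises to a double bond, and C8-S5 drops to a single bond. The one changed group is the remaining substituent on C3: an ethyl group in the ethyl member, a trifluoromethyl group in the trifluoromethyl member. It sits directly on a reacting atom, the carbon that gives up H3, and none of its own bonds is touched. Each member gives two products. One is the same molecule in both: C8 with O9 as its carbonyl oxygen, S5 carrying the former H3, and the methylthio group. The other is an unsaturated aldehyde, with the formyl group on C2 and the changed group on C3, at the two ends of the new double bond.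

A gap is called only where it is larger than 1.0 kcal/mol; the energies in both media rest on the geometries optimised in the gas phase; every barrier below is an electronic energy at B3LYP-D3(BJ)/def2-SVP; for either member a barrier is the height above the reactant at its lowest located minimum.

For the ethyl member the barrier in the gas phase is 38.4 kcal/mol, for the trifluoromethyl member it is 40.6 kcal/mol, a gap of 2.2 kcal/mol with the ethyl member as the lower.

The ethyl member's barrier stands at 37.0 kcal/mol and the trifluoromethyl member's at 39.8 kcal/mol in a conductor-like polarizable continuum model of acetonitrile: the ethyl member has the lower barrier, by 2.8 kcal/mol.

The change from the gas phase to the conductor-like model of acetonitrile moves the ethyl member's barrier by -1.4 kcal/mol and the trifluoromethyl member's by -0.8 kcal/mol; the gap between the two, counted as the trifluoromethyl member's barrier less the ethyl member's, changes from +2.2 kcal/mol to +2.8 kcal/mol, by 0.6 kcal/mol.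

With 117 pairs of 137 reactions of this class counted, by size, the median move is 1.6 kcal/mol for a barrier and 0.6 kcal/mol for a gap, and eight gaps of ten move by 1.4 kcal/mol or less; among the 85 pairs with a called gap in the gas phase the order is the same in the conductor-like model of acetonitrile for 73, the other way round for none and too close to call for 12; this pair is one of those counted.

With a further pair of the class in view, the gap in the gas phase stands for the gap in the conductor-like model of acetonitrile, give or take 1.4 kcal/mol in eight cases of ten; a barrier by itself moves by 1.6 kcal/mol in the median, at least twice as far as a gap (0.6 kcal/mol); none of these numbers says how accurate the continuum model is.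

This pair's own move of the gap, 0.6 kcal/mol, lies within the 1.4 kcal/mol that covers eight cases of ten; the pair's order holds: the ethyl member has the lower barrier in the gas phase and in the conductor-like model of acetonitrile.

How often such an estimate holds was counted on some computed cases of the class; for further cases it may hold less often.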